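`N#C[C:9]#[N+:7][O-:5].C/[CH:2]=[N:1]/c1ccccc1`

Start with the ring of five atoms in which the bonds change: C9, N7 and O5 from one molecule, N1 and C2 from the other. Here is the step as drawn: `N#C[C:9]#[N+:7][O-:5].C/[CH:2]=[N:1]/c1ccccc1>>C[C@H:2]1[O:5][N:7]=[C:9](C#N)[N:1]1c1ccccc1`. The step drawn here, read from left to right, is a 1,3-dipolar cycloaddition of a nitrile oxide to an imine. Now read the structures. C9-N1 forms, O5-C2 forms, C9-N7 drops to a double bond, and N1-C2 drops to a single bond. The cyano group stays on C9, the phenyl group on N1 and the methyl group on C2.

So here is the question for you: how high is the barrier of this step? And when somebody quotes "the barrier", which number do they mean? One saddle point can carry several correct values, so let us fix our ground. What follows is electronic energy at ωB97M-V/def2-TZVP on geometries from B3LYP-D3(BJ)/def2-SVP in the gas phase, with each barrier counted from the separated molecules, wherever nothing else is named.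

On that ground, the calculation gives this saddle point a barrier that comes to 8.6 kcal/mol above the separated molecules, in electronic energy at ωB97M-V/def2-TZVP//B3LYP-D3(BJ)/def2-SVP in the gas phase. What happens when you count zero-point energy? You get a barrier that comes to 8.7 kcal/mol above the separated molecules, in electronic energy with zero-point energy at ωB97M-V/def2-TZVP//B3LYP-D3(BJ)/def2-SVP in the gas phase. Going from electronic energy to electronic energy with zero-point energy at B3LYP-D3(BJ)/def2-SVP in the gas phase moves the barrier, counted from the separated molecules, by 0.1 kcal/mol: the two values count as about the same. And enthalpy? Here the saddle point has a barrier that comes to 8.4 kcal/mol above the separated molecules, in enthalpy at ωB97M-V/def2-TZVP//B3LYP-D3(BJ)/def2-SVP in the gas phase.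

Now turn to free energy, where you find a barrier that comes to 19.5 kcal/mol above the separated molecules, in free energy (harmonic, 1 atm) at ωB97M-V/def2-TZVP//B3LYP-D3(BJ)/def2-SVP in the gas phase. Going from electronic energy to free energy (harmonic, 1 atm) at B3LYP-D3(BJ)/def2-SVP in the gas phase raises the barrier, counted from the separated molecules, by 10.9 kcal/mol.

What about the soft vibrations? The treatment after Grimme gives each vibration an entropy between that of a harmonic oscillator and that of a free rotor, the softer the vibration the closer to the rotor, while zero-point energy and enthalpy stay harmonic. With that treatment you read a barrier that comes to 20.4 kcal/mol above the separated molecules, in free energy (low modes after Grimme, 1 atm) at ωB97M-V/def2-TZVP//B3LYP-D3(BJ)/def2-SVP in the gas phase.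

One choice remains: the standard state. Change it, and the harmonic treatment gives a barrier that comes to 17.6 kcal/mol above the separated molecules, in free energy (harmonic, 1 M) at ωB97M-V/def2-TZVP//B3LYP-D3(BJ)/def2-SVP in the gas phase. The treatment after Grimme then gives a barrier that comes to 18.6 kcal/mol above the separated molecules, in free energy (low modes after Grimme, 1 M) at ωB97M-V/def2-TZVP//B3LYP-D3(BJ)/def2-SVP in the gas phase.

Where does the step lead? It leads to the closed ring, `C[C@H]1ON=C(C#N)N1c1ccccc1`. The step shows a reaction energy of -39.0 kcal/mol between the minima at the two ends of the path, in electronic energy at ωB97M-V/def2-TZVP//B3LYP-D3(BJ)/def2-SVP in the gas phase. Its path shows a reaction energy of -28.7 kcal/mol between the minima at the two ends of the path, in electronic energy at B3LYP-D3(BJ)/def2-SVP in the gas phase.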